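Read the groups off the drawing first: `O=[N+]([O-])/[C:1]([CH3:2])=[CH:9]/[CH:7]=[O:5]>>O=[N+]([O-])[C:1](=[CH2:2])/[CH:9]=[CH:7]\[OH:5]`. Which groups sit at the reacting atoms? C2 is a methyl carbon, and its neighbour C1 carries a nitro group; O5 is the oxygen of an aldehyde, whose carbon C7 carries one hydrogen. As drawn, from left to right, this step is a [1,5] sigmatropic shift of hydrogen from a methyl group, cis to the carbonyl group, to the oxygen of an enone or enal, giving a dienol.

What is the molecule on the left? It is a chain of four carbons, C2, C1, C9 and C7, with a double bond between C1 and C9 and the aldehyde at its end. What stands on the right? It is a dienol on those four carbons, with a methylene end at C2 and a hydroxyl group at C7. Which bonds are new, and which are gone? H2-O5 forms and H2-C2 breaks. C2 has three hydrogens on the left and two on the right; O5 has none on the left and one on the right. Along the chain, C2-C1 rises to a double bond and C1-C9 drops to a single bond. At the other end, C9-C7 rises to a double bond and C7-O5 drops to a single bond.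

The level is B3LYP-D3(BJ)/def2-SVP in the gas phase, for geometries and harmonic frequencies too; throughout this class one molecule becomes another; both reaction energies are taken between the reactant and the product, each at its lowest located minimum, the reactant side's energy being taken off the product side's; each species counts as an ideal gas at 1 atm, 298.15 K. For this step the calculation gives a reaction energy of 4.9 kcal/mol in electronic energy and of 6.0 kcal/mol in free energy: its correction is +1.1 kcal/mol. By itself the entropy term is +0.4 kcal/mol: no molecule is gained or lost, so little free motion is traded for vibration or back; zero-point energy and thermal enthalpy make up the other +0.7 kcal/mol of the correction. Leaving the class aside and counting all 14,077 computed steps in which one molecule becomes another, none larger than 26 non-hydrogen atoms, around a median of 0.0 kcal/mol, four in five of the corrections lie from -1.7 kcal/mol to +2.8 kcal/mol; without a class to go by, the estimate is the electronic reaction energy itself, give or take 2.8 kcal/mol. In this class by itself 153 steps are counted: a median correction of +1.3 kcal/mol, with four in five from +0.9 kcal/mol to +1.9 kcal/mol; this step lies inside that range. The finer rule puts the reaction energy in free energy of a further step of the class at its electronic reaction energy plus 1.3 kcal/mol, margin 0.6 kcal/mol, as far as that range reaches from the median; such a margin covers the correction alone and says nothing of how accurate either reaction energy is. Here the rule by the count of molecules leaves 4.9 kcal/mol as it stands, and the calculation gives 6.0 kcal/mol: a gap of 1.1 kcal/mol, inside that rule's margin of 2.8 kcal/mol. By the class's rule the estimate is 4.9 kcal/mol plus 1.3 kcal/mol, or 6.2 kcal/mol: a gap of 0.2 kcal/mol to the computed 6.0 kcal/mol, inside that rule's margin of 0.6 kcal/mol; here the class's rule comes nearer.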